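Notes on this one. Start at the reactant end of the path, where two separate molecules sit side by side and every bond is still as drawn on the left: `C[c:11]1[n:7][n:3][cH:1][n:4][n:6]1.CS/[CH:2]=[CH:10]/C>>CS[C@@H:2]1[C@@:11]2(C)[N:7]=[N:3][C@H:1]([N:4]=[N:6]2)[C@H:10]1C`.

The step drawn here, read from left to right, is a Diels-Alder reaction of an azine with an alkene.

The azine is a six-membered ring of four nitrogens and two carbons. Going round it: C11, N7, N3, C1, N4, N6, and back to C11. The nitrogens come in two adjacent pairs, N7 with N3 and N4 with N6, and the two ring carbons stand opposite each other. C11 carries a methyl group and C1 carries a hydrogen. Each of these carbons has two ring nitrogens as neighbours: N6 and N7 on C11, N3 and N4 on C1.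

The alkene is a short open chain with one carbon-carbon double bond, C2-C10. C2 carries a methylthio group, attached through sulfur, and one hydrogen. C10 carries a methyl group and one hydrogen. As drawn, those two groups stand trans across the double bond.

Now the changes. Two bonds form: C11-C2 and C1-C10. So the ring carbon with the methyl group ends up joined to the alkene carbon with the sulfur, and the ring carbon with the hydrogen ends up joined to the alkene carbon with the methyl group. C2-C10 drops to a single bond. In the azine ring, C11-N6, C11-N7, N4-C1 and N3-C1 each drop to a single bond, while N6-N4 and N7-N3 each rise to a double bond. No bond on the list breaks, and every atom of both partners is still there in the product.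

The product is bicyclic. C11 and C1 are the bridgeheads, linked by three bridges of two atoms each: N7 and N3, N6 and N4, C2 and C10. Any two of these bridges make up a six-membered ring. C11 now has no hydrogen: its four neighbours are the methyl carbon, C2, N6 and N7. C1 has its hydrogen, N3, N4 and C10. Across the new bond C11-C2, a methyl group stands on one atom and the methylthio group on the other. Across C1-C10, a hydrogen stands on one atom and a methyl group on the other.

At B3LYP-D3(BJ)/def2-SVP in the gas phase: electronic energies, counted from the complex of the two partners; a bond's progress is the share made of its change in Wiberg bond order between the path's two ends. This step's barrier is 20.1 kcal/mol and its reaction energy -10.4 kcal/mol. The saddle point has C11-C2 at 2.33 Å (bond order 0.28) and C1-C10 at 1.98 Å (bond order 0.48). On the mean the two forming bonds have come 40% of their way at the saddle point; the 210 steps of its class computed alike show a median of 42%, eight of ten between 39% and 44%: this step lies at the lower edge of that span, within a point of its end. Up to a reaction energy of -7.0 kcal/mol, their median, these steps make up the more downhill half, with saddle points at a median of 41%; the other half at 43%: in this class the bonds have come less far at the saddle points of the more downhill steps; this step is of the more downhill half. Three classes, computed alike and ordered by their median reaction energies, each with that median and, behind it, the median of how far the bonds have come at its saddle points: an intramolecular Diels-Alder reaction, 166 steps: -36.3 kcal/mol, 35%; a six-electron ring closure of a dienylketene to a cyclohexa-2,4-dienone, 94 steps: -28.2 kcal/mol, 28%; this step's class, 210 steps: -7.0 kcal/mol, 42%. On a next step of this step's class allow for 3 points to either side of the class's median: eight of ten or more of its steps lie within that; less far the more downhill that next step is. For steps of this kind the more reliable ωB97M-V/def2-TZVP puts the reaction energy about 6 kcal/mol lower than B3LYP-D3(BJ)/def2-SVP does, which would make it about -16 kcal/mol for this step. At ωB97M-V/def2-TZVP the median reaction energy for this step's class would be about -13 kcal/mol in place of -7.0 kcal/mol.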